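`C[CH:9]=[C-:8][C@@H]1[NH:4][CH+:5]1`

Let us put the bonds on the board. C9-H9 breaks and C5-H9 forms; those are the two that the drawing changes outright. The whole step is `C[CH:9]=[C-:8][C@@H]1[NH:4][CH+:5]1>>C[C:9]#[C:8][C@@H]1[NH:4][CH2:5]1`, and it stays within one molecule.

Now we look at what sits around these atoms. In the reactant `C[CH:9]=[C-:8][C@H]1[CH+:5][NH:4]1`, C9 carries a methyl group and H9, and it is drawn with a double bond to C8, which bears the formal negative charge. C8 hangs on the stereocentre of a three-membered ring. That ring holds the stereocentre, the nitrogen N4 with its own hydrogen, and C5, which is drawn with the formal positive charge. In the product `C[C:9]#[C:8][C@H]1[CH2:5][NH:4]1` the formal charges are gone, C5 is a methylene group, and C9-C8 gains triple-bond character in the drawing. So a hydrogen has to change carbons, and the atoms it has to bridge are C9, C8, the stereocentre and C5; with H9 that makes a ring of five atoms at the saddle point.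

What do we want to know? How long are the two bonds to H9 at the saddle point? Which of the two has changed further there? And does H9 look like a proton or a hydride in between?

We begin with geometry. On the breaking side, the reactant has C9-H9 measuring 1.10 Å in the reactant as the data set optimised it. At the saddle point the calculation gives this comparison: C5-H9 at the transition state, 1.52 Å, is shorter than C9-H9, 1.66 Å. For scale on the forming side, the calculation gives C5-H9 measuring 1.09 Å in the product as the data set optimised it.

Lengths alone do not say how much bonding there is, and for that we need a convention: bond orders are Wiberg bond orders in the IAO basis and charges are IAO charges, at B3LYP-D3(BJ)/def2-SVP on the data set's geometries. With it the calculation gives C9-H9 with a bond order of 0.38 at the transition state and C5-H9 with a bond order of 0.55. On the question of which has changed further: at the transition state, C9-H9 and C5-H9 are about equally far along. As for where the saddle point stands between the two sides, the transition state is central.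

What about the neighbouring carbon-carbon bond? The calculation gives C9-C8 with a bond order of 2.26 at the transition state.

Then the character of H9. The calculation puts a charge of 0.14 e on H9 in the reactant as the data set optimised it, and beside it a charge of 0.08 e on H9 at the transition state. The mode itself shows a single imaginary frequency of 1692i cm-1.

Only now do we ask how high the climb is. For the energies, the level is B97-D3/def2-mSVP in the gas phase and the energies are given in electronic energy with zero-point energy, unless something else is named; a barrier is counted from the reactant as the data set optimised it. The saddle point and the energies at B97-D3/def2-mSVP come from the data set of Grambow, Pattanaik and Green, which checked that the motion of the imaginary mode fits the bonds that change and reports no path followed down from the saddle point; ours, on the data set's geometries, are the bond orders, the charges and any energy named at B3LYP-D3(BJ)/def2-SVP. The data set lists this step in the opposite direction: the side told here as the reactant is the one that it lists as the product, and the barrier told here is counted from the data set's own energies of the saddle point and of that side.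

The calculation gives a barrier in electronic energy with zero-point energy at B97-D3/def2-mSVP in the gas phase (above the reactant as the data set optimised it) that comes to 61.0 kcal/mol. How do the two sides compare? The calculation gives a reaction energy of -47.3 kcal/mol in electronic energy with zero-point energy at B97-D3/def2-mSVP in the gas phase (between the two sides as the data set optimised them). For the way back, the calculation gives a reverse barrier of 108.3 kcal/mol in electronic energy with zero-point energy at B97-D3/def2-mSVP in the gas phase (above the product as the data set optimised it).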